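Where along its path does the saddle point of `CO[B:7](OC)[CH2:2][CH:3]=[CH2:5].FC(F)[CH:6]=[O:9]>>CO[B:7](OC)[O:9][C@@H:6](C(F)F)[CH2:5][CH:3]=[CH2:2]` lie, and where does that put this step among its like?

Begin with the bonds that have to be made and broken. C5-C6 forms, a new carbon-carbon bond. B7-O9 forms, a new bond from boron to oxygen. C2-B7 breaks, and with it the one bond from boron to carbon is lost. As drawn, from left to right, this step is an allylboration of an aldehyde.

Now take the two molecules one at a time. In the boron partner, `[CH2:5]=[CH:3][CH2:2][B:7](OC)OC`, B7 carries two methoxy groups and is joined through C2 to a chain of three carbons. C2 is a methylene carbon, C3 carries one hydrogen, and C5 is the methylene end of the double bond. In the aldehyde, `[O:9]=[CH:6]C(F)F`, the carbonyl carbon C6 is double-bonded to O9 and also carries one hydrogen and a difluoromethyl group. The two fluorine atoms therefore stand on the carbon next to C6, and none stands on a reacting atom.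

Three further bonds change their order. C5-C3 drops to a single bond, C3-C2 rises to a double bond, and O9-C6 drops to a single bond. The chain is thus attached by opposite ends in the two structures: to boron through C2 in the reactant, and to C6 through C5 in the product.

Look at that product, `[CH2:2]=[CH:3][CH2:5][C@@H:6]([O:9][B:7](OC)OC)C(F)F`. Boron now carries three oxygen atoms, the two of the methoxy groups and O9, and no carbon. C6 carries O9, one hydrogen, the difluoromethyl group and C5, and it is drawn with one definite configuration. C2 has become the methylene end of the double bond.

All six of these changes belong to the one step. At the saddle point the reacting atoms form a ring of six atoms, a chair. Walk round it: B7 to O9, O9 to C6, C6 to C5, C5 to C3, C3 to C2, and C2 back to B7. Each link of that ring is a bond on our list of changes. A path was followed from the saddle point down to both ends. How far have the forming and breaking bonds come at the saddle point, and how does that stand beside the reaction energy?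

Energies are electronic, at B3LYP-D3(BJ)/def2-SVP in the gas phase, counted from the complex of the two partners; how far a bond has come means the share made of its change in Wiberg bond order between the path's two ends. 7.6 kcal/mol is the barrier, -44.7 kcal/mol the reaction energy. The saddle point has C5-C6 at 2.41 Å (bond order 0.22), B7-O9 at 1.72 Å (bond order 0.50) and C2-B7 at 1.68 Å (bond order 0.77). 28%: so far, on the mean, the three forming and breaking bonds have come at the saddle point; over 67 steps of the class, computed alike, the median is 38%, and the middle eight tenths run from 29% to 45%: this step lies at the lower edge of that span. Halved at the median of their reaction energies, -36.4 kcal/mol, these steps show a median of 34% at the saddle points of the more downhill half and of 43% in the other half: in this class the bonds have come less far at the saddle points of the more downhill steps; this step is of the more downhill half. From class to class: of the 87 classes computed alike, the third whose median reaction energies are the most downhill (-107.9 kcal/mol to -31.5 kcal/mol) has its classes' saddle points at a median of 27%, the middle third 39%, the third at the uphill end (-9.5 kcal/mol to +39.7 kcal/mol) 51%; this step's class, at -36.4 kcal/mol, is of the first third; for related steps textbooks know this direction, the more downhill the earlier the saddle point, as the Hammond postulate.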